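`C/[CH:9]=[CH:4]\C.C[C:1](=[O:3])[O:6][OH:5]`

Each of the two alkene carbons, C9 and C4, carries one methyl group and one hydrogen in the step `C/[CH:9]=[CH:4]\C.C[C:1](=[O:3])[O:6][OH:5]>>C[C@@H:9]1[C@H:4](C)[O:5]1.C[C:1]([OH:3])=[O:6]`. The two methyl groups stand on the same side of the double bond as drawn. The other reactant, `C[C:1](=[O:3])[O:6][OH:5]`, is a peroxy acid: its carbon C1 bears a methyl group, the carbonyl oxygen O3 and the singly bonded oxygen O6, and O6 is joined to O5, which carries the hydrogen H5. O5 is thus the outer oxygen of the peroxide chain.

The right-hand side says what has to happen. There stands `C[C@@H:4]1[O:5][C@@H:9]1C`, in which C9, C4 and O5 make up a three-membered ring, with the two methyl groups still on the same side. So C9-O5 forms, C4-O5 forms, and C9-C4 drops to a single bond. O5 arrives in that ring stripped of both its old neighbours: O5-O6 breaks and O5-H5 breaks. H5 stays with the acid fragment, for H5-O3 forms, and the second product is `C[C:1](=[O:6])[OH:3]`. The two oxygens on C1 trade roles: C1-O3 drops to a single bond, and O6-C1 rises to a double bond. Three bonds form and two break, and O5 takes part in four of those five. Every species as drawn is neutral, on both sides of the arrow. What remains is how high the saddle point of this one step stands.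

No structure was relaxed in a solvent: each number there rests on single points at the gas-phase geometries and is set against the gas phase; energies are electronic, at B3LYP-D3(BJ)/def2-SVP, the barrier counted from the complex of the two partners; 0.5 kcal/mol or less counts as about the same. For this saddle point the calculation finds a barrier of 17.4 kcal/mol in the gas phase. The conductor-like model lowers the barrier by 3.6 kcal/mol in acetonitrile and lowers it by 1.9 kcal/mol in toluene. SMD lowers the barrier by 2.3 kcal/mol in acetonitrile and lowers it by 1.1 kcal/mol in toluene. Between the conductor-like model and SMD the barrier differs most for acetonitrile: by 1.3 kcal/mol, SMD's being the higher. The charges are IAO charges. The named atoms are, as drawn, the alkene carbons C9 and C4 and the peroxy acid's O5, O6, C1, O3 and H5; at them C9-O5 forms, C4-O5 forms, H5-O3 forms, O5-H5 breaks, O5-O6 breaks, C9-C4 drops to a single bond, C1-O3 drops to a single bond, and O6-C1 rises to a double bond. The named atoms bear about as much charge, whatever its sign, at the transition state as at the reactant end of the path. Of every 100 steps computed alike whose named atoms bear about as much charge, signs aside, at the transition state, acetonitrile in the conductor-like model lowers the barrier in 48, leaves it about the same in 35 and raises it in 17: this step is one of the 48 with the lower barrier; in SMD acetonitrile lowers this step's barrier.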